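`[CH2:8]1[N:5]([c:1]2c(ccc[n:7]2)C#N)[CH2:4][CH2:2][N:6](c2c3cnn(c3ncc2C(OCC)=O)-c2ccccc2F)[CH2:3]1`

I start with the groups on the edges of the moving ring. N6 is bonded to a carbon of a fused pyridine and pyrazole system. The next carbon along that pyridine carries an ethyl ester. On the other side stands a ring-fusion carbon. N5 is bonded to C1 of a second pyridine. C1 has N7 on one side and a carbon bearing a cyano group on the other. Further out, a pyrazole nitrogen carries a phenyl ring with fluorine beside the attachment point. Here is the whole molecule. `[CH2:8]1[N:5]([c:1]2c(ccc[n:7]2)C#N)[CH2:4][CH2:2][N:6](c2c3cnn(c3ncc2C(OCC)=O)-c2ccccc2F)[CH2:3]1`

I trace the moving ring: C2-C4-N5-C8-C3-N6. Each nitrogen holds an aromatic ring, and the carbons are plain methylene groups.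

The motion is a piperazine ring passing out of its chair. I keep both aromatic groups in view as the ring folds.

A neural network potential named OrbMol v2 provided energies and structures. The drawing gives me connections alone, and I have questions. What shape does the ring reach at the end of this step? Does N6 stay flat on the way? How far does the pyridine turn about N5-C1 at the top of the path? What does the step cost? Does the walk go on to the opposite chair?

I take the shapes first. From the chair the ring passes to a boat-like form. The sum of the three bond angles at N6 reads 359° in the transition state, against about 360° in the chair and about 355° in the boat-like form. The twist about N5-C1 (zero when flat) is about 35° in the transition structure.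

Now I turn to the energies. The potential was trained to match ωB97M-V/def2-TZVPD. I set out the path from its first point. Barriers count from the starting form, as gas-phase electronic energy, unless said otherwise. The path crosses a saddle point 7.9 kcal/mol above the start in electronic energy. One starting conformer lies behind the barrier. The second minimum sits 1.3 kcal/mol above the first in electronic energy. I also write down a barrier of 6.6 kcal/mol in electronic energy for the way back. Then I add 8.7 kcal/mol as the free energy of activation at 298 K (low modes after Grimme). In free energy at 298 K, the end minus the start is 1.9 kcal/mol. I stop the walk at the second minimum. The step ends short of the inverted chair, which was not calculated.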